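`C[C:1]#[N+:7][CH2-:9].C[C:3](C)=[CH:4]C1OCCO1>>C[C:1]1=[N:7][CH2:9][C@H:4](C2OCCO2)[C:3]1(C)C`

`C[C:1]#[N+:7][CH2-:9].CCOC(=O)[CH:4]=[C:3](C)C>>CCOC(=O)[C@@H:4]1[CH2:9][N:7]=[C:1](C)[C:3]1(C)C`

Taken from left to right as drawn, each of the two reactions is a 1,3-dipolar cycloaddition of a nitrile ylide to an alkene.

The 1,3-dioxolan-2-yl member and the ethoxycarbonyl member have the same nitrile ylide on the left-hand side: a methyl group on C1, a triple bond from C1 to the positively charged N7, and the formal negative charge on the methylene carbon C9, which is bonded to N7. In each member its partner is an alkene whose C3 carries two methyl groups and whose C4 carries one hydrogen and one further group. The right-hand side of each reaction is a single neutral molecule with a five-membered ring of C1, N7, C9, C4 and C3. The new bonds are C1-C3 and C9-C4, and no connection between two atoms is lost. C3-C4 drops to a single bond, and the link between C1 and N7, triple on the left, is double on the right. The one group that is changed is the further group on C4: 1,3-dioxolan-2-yl in one member, ethoxycarbonyl in the other. On the left it is bonded to the alkene carbon C4, on the right to the ring carbon C4, an atom whose bonds change.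

Structures are not part of the comparison: reactants and products are those of B3LYP-D3(BJ)/def2-SVP, and so are the harmonic frequencies; only the kind of energy changes; level and medium stay B3LYP-D3(BJ)/def2-SVP and the gas phase; which member has the lower, that is the more negative, reaction energy is said only for differences above 1.0 kcal/mol; right-hand side less left-hand side, taken between the separate, relaxed molecules of the two sides: that is either member's reaction energy; zero-point correction means adding, for each molecule, the energy that its harmonic vibrations keep at absolute zero.

For the reaction energy in electronic energy the calculation returns -72.8 kcal/mol for the 1,3-dioxolan-2-yl member and -67.6 kcal/mol for the ethoxycarbonyl member: the 1,3-dioxolan-2-yl member is lower in reaction energy by 5.2 kcal/mol.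

In the zero-point-corrected energy, -66.6 kcal/mol is computed as the reaction energy of the 1,3-dioxolan-2-yl member, -61.6 kcal/mol as that of the ethoxycarbonyl member; the difference comes to 5.0 kcal/mol, and the lower value belongs to the 1,3-dioxolan-2-yl member.

Subtracting the 1,3-dioxolan-2-yl member's reaction energy from the ethoxycarbonyl member's gives the energy of a formal exchange: the ethoxycarbonyl member's reaction forwards, the 1,3-dioxolan-2-yl member's backwards.

The shifts from electronic energy to the zero-point-corrected energy are +6.2 kcal/mol (the 1,3-dioxolan-2-yl member) and +6.0 kcal/mol (the ethoxycarbonyl member); that takes the difference from +5.2 kcal/mol to +5.0 kcal/mol: a change of 0.2 kcal/mol.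

For 328 counted pairs from 315 reactions of the class, signs aside, the median is 6.1 kcal/mol for a reaction energy's shift and 0.2 kcal/mol for a difference's change, and 0.4 kcal/mol bounds the change in eight pairs out of ten; a lower member can be named in electronic energy in 225 pairs: in the zero-point-corrected energy the same member is lower in 219, the other in none, and the call is too close in 6; this pair was itself counted for the class.

In the case of one more pair from this class, estimate the difference in the zero-point-corrected energy by the one in electronic energy; eight times out of ten the two lie within 0.4 kcal/mol; the ranking is kept in 219 of 225 ranked pairs; single reaction energies are shifted at least twice as much, 6.1 kcal/mol against 0.2 kcal/mol in the median; the accuracy of the harmonic treatment is not what these counts test.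

Held against that rule, this pair's difference changes by 0.2 kcal/mol, within the rule's 0.4 kcal/mol; the 1,3-dioxolan-2-yl member stays the lower member, in electronic energy and in the zero-point-corrected energy.

How often such an estimate holds was counted on some computed cases of the class; for further cases it may hold less often.

On the same geometries the more reliable ωB97M-V/def2-TZVP gives electronic reaction energies of -79.5 kcal/mol for the 1,3-dioxolan-2-yl member and -75.8 kcal/mol for the ethoxycarbonyl member.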